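The forecaster had the drawn structures, the list of bonds that change, the level and the medium; it had no number from the calculation. The step as drawn is `C1([C@@H]2[C@H]([CH:4]=[C:6]([O:5][CH2:9][CH:8]=[CH2:3])[C@@]1([C@H]1[C@H](C(C3=C1C[C@@H](C3)C)=O)C)C)C2(C)C)=O>>C1([C@H](C)[C@@H](C2C[C@@H](CC1=2)C)[C@]1(C)C([C@@H]2[C@H]([C@@H:4]([C:6]1=[O:5])[CH2:3][CH:8]=[CH2:9])C2(C)C)=O)=O`. This is the Claisen rearrangement of an allyl enol ether. In the reactant, O5 joins the ring carbon C6 to the allyl group through C9, and C6 is double-bonded to C4 in a six-membered ring that shares an edge with a cyclopropane. In the product, C3-C4 forms and C9-O5 breaks; O5-C6 becomes double, C6-C4 turns into a single bond, C8-C9 becomes a double bond and C3-C8 becomes single.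

The forecaster reasoned from the barrier of the parent reaction. It thought that the alkyl group on C6 should lower the barrier a little. It reasoned that flattening at C6 should ease the pressure from the large neighbouring group, but it was mistaken, since C6 is already trigonal planar in the enol ether and stays so in the ketone. It expected a small cost from the cyclopropane beside C4, which should lose some overlap with the enol double bond. It also expected C4 to grow more hemmed in as C3 approached. The forecaster concluded that these effects should nearly cancel and should leave a small net lowering. The transition state should be loose and dissociative, with the C9-O5 bond stretched and the C3-C4 bond long. The forecaster reasoned that the substituted enol carbon and the awkward approach to C4 should favour bond breaking over bond making. The forecaster judged the lengths a little looser than in the parent reaction.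

Now the energies: the measure is gas-phase electronic energy, from the minimum at the start of the path. OrbMol v2 (a neural network potential) produced both energies and geometries. The calculation gives the step a 35.8 kcal/mol barrier. The blind forecast of 28.0 kcal/mol for the barrier ended up 7.8 kcal/mol too low. The overall balance of the step is a -18.3 kcal/mol reaction energy, between the minima at either end. The path started from a single starting conformer.

Next come the bonds themselves, and bond orders are Wiberg's, taken from GFN2-xTB. On the ring side, the calculation gives C6-C4 with a bond order of 1.42 at the transition state and O5-C6 with a bond order of 1.39. On the allyl side, the same structure has C8-C9 with a bond order of 1.37 and C3-C8 with a bond order of 1.54.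

For the bond that breaks, the optimised geometries show C9-O5 of length 1.42 Å at the start of the path and a C9-O5 distance of 1.88 Å at the saddle. The guess of 2.00 Å for C9-O5 turned out 0.12 Å too long. The same bond appears as C9-O5 with a bond order of 0.46. The bond that forms appears as C3-C4 with a bond order of 0.33. Its geometries show C3-C4 at 1.54 Å at the product end of the path and a C3-C4 distance of 2.22 Å in the transition structure. The forecast of 2.36 Å for C3-C4 ended up 0.14 Å too long. The potential aims to copy ωB97M-V/def2-TZVPD. A shift fitted to DFT on similar steps lowered the energy of the saddle point by three tenths of a kcal/mol.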